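Put a cyano group on the methyl of the alkene: what happens to the barrier when a sulfonyl azide adds across that double bond? Here are the two reactions to compare. The cyanomethyl member is `CS(=O)(=O)[N:8]=[N+:3]=[N-:5].N#CC[CH:9]=[CH2:2]>>CS(=O)(=O)[N:8]1[N:3]=[N:5][C@@H:9](CC#N)[CH2:2]1`, and the methyl member is `CS(=O)(=O)[N:8]=[N+:3]=[N-:5].C[CH:9]=[CH2:2]>>CS(=O)(=O)[N:8]1[N:3]=[N:5][C@H:9](C)[CH2:2]1`.

Both start from the same azide, `CS(=O)(=O)[N:8]=[N+:3]=[N-:5]`, with the sulfonyl group on N8, then N3 in the middle and N5 at the free end. N8-C2 forms at the methylene end of the alkene, and N5-C9 forms at the carbon that carries the substituent. The product in each case is a five-membered ring of three nitrogens and two carbons.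

The group on C9 is the one thing that differs: a methyl in one partner, a cyanomethyl in the other. The change sits directly on a reacting atom, C9, which takes on a new bond here. In the cyanomethyl group, the cyano group hangs on a methylene that is bonded to C9. Does the barrier shift, and which way? Does the bond at C9 look different at the transition state? Does C2, at the other end of the alkene, register the change at all? And does the reaction energy shift?

The level is ωB97M-V/def2-TZVP//B3LYP-D3(BJ)/def2-SVP in the gas phase, the energies are given in electronic energy and a barrier is counted from the separated molecules, unless something else is named. On the barrier, going from the methyl member to the cyanomethyl member lowers the barrier in electronic energy above the separated molecules at ωB97M-V/def2-TZVP//B3LYP-D3(BJ)/def2-SVP in the gas phase by 1.1 kcal/mol, from 19.4 kcal/mol to 18.3 kcal/mol.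

Now the transition states. Start at the carbon that carries the change, with its bond to N5: N5-C9 at the transition state of the methyl member, 2.15 Å, is shorter than that bond at the transition state of the cyanomethyl member, 2.19 Å. The other new bond sits on C2, and there N8-C2 at the transition state of the methyl member, 2.18 Å, is longer than that bond at the transition state of the cyanomethyl member, 2.12 Å. Reading each member on its own, N8-C2 at the transition state of the methyl member, 2.18 Å, and N5-C9, 2.15 Å, are about the same. In the cyanomethyl case, N5-C9 at the transition state of the cyanomethyl member, 2.19 Å, is longer than N8-C2, 2.12 Å.

Distances are one measure, and bond orders are another. Bond orders are Wiberg bond orders in the IAO basis, at B3LYP-D3(BJ)/def2-SVP. On that measure, the two members are about the same in the share of its change in bond order that N8-C2 has made and the share of its change in bond order that N5-C9 has made, all at the transition state, and the transition state is early in both members.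

Where does the step end? For the two ring products, the reaction energy in electronic energy between the separate, relaxed molecules of the two sides at ωB97M-V/def2-TZVP//B3LYP-D3(BJ)/def2-SVP in the gas phase for the cyanomethyl member, -30.2 kcal/mol, is higher than that for the methyl member, -31.4 kcal/mol.

One last look at the barrier: the barrier in electronic energy above the separated molecules at B3LYP-D3(BJ)/def2-SVP in the gas phase for the methyl member, 12.7 kcal/mol, is higher than that for the cyanomethyl member, 10.6 kcal/mol.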